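In `o1[cH:6][cH:9][cH:4][cH:7]1.FC(F)(F)/[N:2]=[CH:3]/c1ccccc1>>FC(F)(F)[N:2]1[C@H:7]2O[C@H:6]([CH:9]=[CH:4]2)[C@@H:3]1c1ccccc1`, two new bonds have to be made, C6-C3 and C7-N2. In the same step, C3-N2 drops to a single bond, as do C6-C9 and C4-C7, and C9-C4 rises to a double bond. C6 and C7 are the two ring carbons attached to the oxygen of `[cH:4]1[cH:9][cH:6]o[cH:7]1`. C3 carries the phenyl group and N2 the trifluoromethyl group. In the product the oxygen remains bonded to C6 and C7, as a bridge across the new ring system. As drawn, from left to right, this step is a hetero-Diels-Alder reaction of a diene with a heterodienophile. At the saddle point the reacting atoms form a ring of six atoms, and the shape is endo, with phenyl as the reference group.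

The saddle point and the minima on both sides were optimised at B3LYP-D3(BJ)/def2-SVP, in the gas phase. Every other level here is a single point on those structures. How high is the barrier at each level, and how far does the number differ from one level to the next? What does the same change of level do to the energy between the two sides of the step? In what comes next, unless the sentence names something else, read every energy as electronic energy at B3LYP-D3(BJ)/def2-SVP in the gas phase and every barrier as measured from the separated molecules.

Two single-point levels stand beside the geometry's own, and the first of them is B3LYP/6-31G(d). Going from B3LYP-D3(BJ)/def2-SVP to B3LYP/6-31G(d)//B3LYP-D3(BJ)/def2-SVP, in electronic energy in the gas phase, raises the barrier, counted from the separated molecules, by 9.0 kcal/mol. The second shares its basis set with the first and is B3LYP-D3(BJ)/6-31G(d). Going from B3LYP-D3(BJ)/def2-SVP to B3LYP-D3(BJ)/6-31G(d)//B3LYP-D3(BJ)/def2-SVP, in electronic energy in the gas phase, moves the barrier, counted from the separated molecules, by 0.9 kcal/mol: the two values count as about the same.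

Now the barriers themselves, beginning from the geometry's own level. For the saddle point of this step, keeping the structures of the saddle point and of the minima on both sides as B3LYP-D3(BJ)/def2-SVP gave them, the barrier in electronic energy above the separated molecules in the gas phase is 22.9 kcal/mol at B3LYP-D3(BJ)/def2-SVP, 31.9 kcal/mol at B3LYP/6-31G(d) and 22.0 kcal/mol at B3LYP-D3(BJ)/6-31G(d).

The two sides of the step come next, in the same order of levels. Between the reactants and the bridged product, the calculation gives a 1.1 kcal/mol reaction energy between the separate, relaxed molecules of the two sides, in electronic energy at B3LYP-D3(BJ)/def2-SVP in the gas phase. The second entry is a 10.4 kcal/mol reaction energy between the separate, relaxed molecules of the two sides, in electronic energy at B3LYP/6-31G(d)//B3LYP-D3(BJ)/def2-SVP in the gas phase. The third entry is a 0.4 kcal/mol reaction energy between the separate, relaxed molecules of the two sides, in electronic energy at B3LYP-D3(BJ)/6-31G(d)//B3LYP-D3(BJ)/def2-SVP in the gas phase. Outside that comparison, ωB97M-V/def2-TZVP, which benchmarks usually find more accurate, gives this step a barrier of 24.3 kcal/mol and a reaction energy of -3.4 kcal/mol on the same geometries. In electronic energy the step is therefore downhill, not uphill.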